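In `C1CCC([C:8]([O:2][CH2:7][CH:3]=[CH2:6])=[CH2:5])C1` an oxygen atom, O2, links two unsaturated fragments. On one side stands C8, which carries a cyclopentyl ring and a double bond to the methylene end C5. On the other side stands the methylene carbon C7, followed by C3 and the terminal methylene C6 of an allyl group. The product `C1CCC([C:8](=[O:2])[CH2:5][CH2:6][CH:3]=[CH2:7])C1` keeps the cyclopentyl ring on C8 but has a carbonyl group there. To get from one drawing to the other, C5-C6 forms and O2-C7 breaks. C8-O2 rises to a double bond, as does C7-C3. C5-C8 drops to a single bond, and so does C3-C6. The reacting atoms form a ring of six atoms at the transition state, and the shape studied is the boat.

From the structures alone, the forecaster reasoned that the cyclopentyl group merely flanks the reacting ring and should change the barrier hardly at all. It reasoned that the two three-atom fragments would meet less well in a boat than in a chair, so the barrier should lie above the value of a plain chair rearrangement. The forecaster thought that the allyl ether bond is rather weak and is helped by the growing carbonyl group. It reasoned that the two carbon ends would have a long distance to travel, so the breaking of the carbon-oxygen bond should run ahead of the making of the carbon-carbon bond. The forecaster expected a transition state in the middle of the path. It expected a single pass with no intermediate.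

Two conventions are needed for the walk along the path. For the energies, energies are given in electronic energy at B3LYP-D3(BJ)/def2-SVP in the gas phase, unless something else is named, and a barrier is counted from the minimum at the reactant end of the path. For the bonds, bond orders are Wiberg bond orders in the IAO basis and charges are IAO charges.

The place to begin is the reactant end, with attention on the gap between the two methylene carbons and on the ether bond. 3% into the stretch of the path in which the bonds change, the electronic energy at B3LYP-D3(BJ)/def2-SVP in the gas phase stands at 16.5 kcal/mol above the minimum at the reactant end of the path; C5-C6 is 2.73 Å long (bond order 0.04), O2-C7 is 1.50 Å long (0.86).

The next thing to ask is where the top of the profile stands. According to the calculation, the transition state comes at 40% of the stretch of the path in which the bonds change. The climb to it comes out as a 30.3 kcal/mol barrier in electronic energy above the minimum at the reactant end of the path at B3LYP-D3(BJ)/def2-SVP in the gas phase. A single-point energy on the same geometries yields a 36.3 kcal/mol barrier in electronic energy above the minimum at the reactant end of the path at ωB97M-V/def2-TZVP//B3LYP-D3(BJ)/def2-SVP in the gas phase. On the height, the blind forecast of 33.0 kcal/mol for the barrier in electronic energy above the minimum at the reactant end of the path at B3LYP-D3(BJ)/def2-SVP in the gas phase came out 2.7 kcal/mol too high. The blind forecast that the transition state would be central holds: judged by how far the bond changes have come, the transition state is central.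

Which of the two bonds is further on at the top? O2-C7 is further along than C5-C6 at the transition state. The midpoints of the two changes can be located as well: O2-C7 is half changed at 37% of the stretch of the path in which the bonds change, and C5-C6 is half changed at 55% of that stretch. Now the sequence. The blind forecast that O2-C7 would change before C5-C6 along the path holds: along the path O2-C7 changes before C5-C6.

What remains is the product end, where the same two distances are worth reading again. 96% into the stretch of the path in which the bonds change, the electronic energy at B3LYP-D3(BJ)/def2-SVP in the gas phase stands at 0.4 kcal/mol below the minimum at the reactant end of the path; C5-C6 is 1.70 Å long (bond order 0.91), O2-C7 is 2.40 Å long (0.03). As to the number of stages, the blind forecast that the path would run in one stage holds: the path has a single stage.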